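Start at the reactant end of the path, where every bond is still as it stands on the left of this reaction: `[CH3:3][OH:1].C/[N:5]=[CH:9]/c1ccccc1Cl>>[CH2:3]=[O:1].C[NH:5][CH2:9]c1ccccc1Cl`. As drawn, from left to right, this step is an uncatalysed transfer of two hydrogens from an alcohol to an imine.

Two molecules stand on the left. Methanol, `[CH3:3][OH:1]`, has one carbon, C3, joined to the oxygen O1. C3 carries three hydrogens, and the one among them that moves is called H3. O1 carries H1. The imine, `C/[N:5]=[CH:9]/c1ccccc1Cl`, has a double bond between N5 and C9. N5 bears a methyl group. C9 bears one hydrogen and a benzene ring of six carbons. That ring carries a chlorine atom on the carbon right next to the ring carbon joined to C9, and its other ring positions carry hydrogen.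

Now trace the two named hydrogens from left to right. H1 starts on O1 and ends on N5, so O1-H1 breaks and H1-N5 forms. H3 starts on C3 and ends on C9, so H3-C3 breaks and H3-C9 forms. That makes two bonds that form and two that break. Each hydrogen goes to its own atom of the imine: the one on oxygen goes to nitrogen, and the one on carbon goes to carbon. Two further bonds change their order. C3-O1 rises to a double bond, and C9-N5 drops to a single bond.

The right side reads off directly. `[CH2:3]=[O:1]` is formaldehyde: C3 keeps its two other hydrogens and is doubly bonded to O1. `C[NH:5][CH2:9]c1ccccc1Cl` is a secondary amine: N5 bears the methyl group, the former H1 and C9. C9 is now a methylene carbon, with the former H3, its old hydrogen and the chlorine-bearing ring around it.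

Look again at what stands on the reacting atoms. On the methanol side, C3 bears hydrogens alone besides O1. On the imine side, the methyl group stands on N5, and the ring with its neighbouring chlorine stands on C9. All four molecules are neutral as drawn. The change touches six named atoms: O1, C3, H1, H3, N5 and C9. As drawn, both hydrogens leave methanol and both arrive on the imine in the same step.

A bond's progress is the share made of its change in Wiberg bond order from end to end of the path; the energies, electronic, in the gas phase, at B3LYP-D3(BJ)/def2-SVP, count from the complex of the two partners. This step's barrier is 33.5 kcal/mol and its reaction energy +7.5 kcal/mol. At the saddle point H3-C9 measures 1.52 Å (bond order 0.33), H1-N5 measures 1.11 Å (bond order 0.65), H3-C3 measures 1.29 Å (bond order 0.58) and O1-H1 measures 1.44 Å (bond order 0.24). 54%: so far, on the mean, the four forming and breaking bonds have come at the saddle point; over 38 steps of the class, computed alike, the median is 52%, and the middle eight tenths run from 49% to 56%: this step lies inside that span. Of these steps the half with a reaction energy of +2.2 kcal/mol or under has its saddle points at a median of 50%, the other half at 53%: in this class the bonds have come less far at the saddle points of the less uphill steps; this step is of the more uphill half. Its class beside two others computed alike, in the order of their median reaction energies; each gives that median and the median of how far the bonds have come at the saddle points: 57 steps of the kind a 1,3-dipolar cycloaddition of an azomethine imine to an alkyne: -58.7 kcal/mol, 24%; 32 steps of the kind a Diels-Alder reaction of a 2-pyrone with an alkene: -13.6 kcal/mol, 40%; this step's own class, 38 steps: +2.2 kcal/mol, 52%. A next step of this step's class has 4 points to allow for around the class's median: eight of ten or more of its steps keep within that; less far the less uphill that next step is. At the more reliable ωB97M-V/def2-TZVP the median reaction energy for the Diels-Alder reaction of a 2-pyrone with an alkene would be about -21 kcal/mol in place of -13.6 kcal/mol.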